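Take two molecules, the azide `Fc1ccc([N:4]=[N+:6]=[N-:5])cc1` and the alkene `C[C:8](C)=[CH:2]CC#N`, and ask what can be read off them. The azide has a chain of three nitrogens: N4 carries the fluorophenyl group, N6 stands in the middle and N5 is the terminal atom. The alkene has two carbons at its double bond: C8 carries two methyl groups, while C2 carries a hydrogen and the cyanomethyl group. Each end of the azide can meet either carbon, and that choice is the fork.

One path pairs N4 with C8 and N5 with C2, as drawn in `Fc1ccc([N:4]=[N+:6]=[N-:5])cc1.C[C:8](C)=[CH:2]CC#N>>C[C:8]1(C)[N:4](c2ccc(F)cc2)[N:6]=[N:5][C@H:2]1CC#N`. The other pairs N4 with C2 and N5 with C8, as drawn in `Fc1ccc([N:4]=[N+:6]=[N-:5])cc1.C[C:8](C)=[CH:2]CC#N>>C[C:8]1(C)[N:5]=[N:6][N:4](c2ccc(F)cc2)[C@@H:2]1CC#N`. Each path makes two new bonds, and either product holds a ring of five atoms, three nitrogens and two carbons. On both drawings, N4-N6 drops to a single bond and the carbon-carbon double bond of the alkene drops to a single bond.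

Three things have to be known. How far has each new bond come at the transition state, where the reacting atoms form a ring of five atoms? How high is each barrier? Can the calculation tell the two paths apart at all?

The new bonds need a yardstick: by bond order is meant the Wiberg bond order in the IAO basis, by charge the IAO charge, at B3LYP-D3(BJ)/def2-SVP. Each bond has to be asked about by name. On the path pairing N4 with C8, N4-C8 has covered 30% of the way to its product bond order at the transition state of the methyl-bearing carbon at substituted nitrogen path, and N5-C2 has covered 39% of the way to its product bond order. Now the other pairing: N4-C2 has covered 32% of the way to its product bond order at the transition state of the methyl-bearing carbon at terminal nitrogen path, and N5-C8 has covered 38% of the way to its product bond order. Where do these saddle points stand along their paths? In the calculation, the transition state is early in both paths.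

A height needs a convention as well: unless something else is named, an energy here is an electronic energy at ωB97M-V/def2-TZVP on geometries from B3LYP-D3(BJ)/def2-SVP in the gas phase and a barrier is counted from the separated molecules. How high, then, is each barrier? The barrier in electronic energy above the separated molecules at ωB97M-V/def2-TZVP//B3LYP-D3(BJ)/def2-SVP in the gas phase on the methyl-bearing carbon at substituted nitrogen path, 19.8 kcal/mol, and that on the methyl-bearing carbon at terminal nitrogen path, 19.9 kcal/mol, are about the same. What exactly is the gap? The barrier in electronic energy above the separated molecules at ωB97M-V/def2-TZVP//B3LYP-D3(BJ)/def2-SVP in the gas phase of the methyl-bearing carbon at terminal nitrogen path and that of the methyl-bearing carbon at substituted nitrogen path lie 0.1 kcal/mol apart, which counts as about the same. Does the calculation name one path? The methyl-bearing carbon at substituted nitrogen path and the methyl-bearing carbon at terminal nitrogen path lie too close to name a winner.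

What, then, can be seen to differ at the two transition states? The azide ends come up for inspection next: the two paths are about the same in the charge on N4 and the charge on N5, all at the transition state. That leaves the two alkene carbons. The path pairing N4 with C8 has C8 with a charge of 0.08 e at the transition state of the methyl-bearing carbon at substituted nitrogen path and C2 with a charge of -0.15 e. The path pairing N4 with C2 has C8 with a charge of 0.04 e at the transition state of the methyl-bearing carbon at terminal nitrogen path and C2 with a charge of -0.10 e.

What do the two ring products come to at the end of each path? The reaction energy in electronic energy between the separate, relaxed molecules of the two sides at ωB97M-V/def2-TZVP//B3LYP-D3(BJ)/def2-SVP in the gas phase on the methyl-bearing carbon at substituted nitrogen path, -31.8 kcal/mol, and that on the methyl-bearing carbon at terminal nitrogen path, -32.2 kcal/mol, are about the same. One check is left, on the geometries' own level: how do the two barriers stand there? The barrier in electronic energy above the separated molecules at B3LYP-D3(BJ)/def2-SVP in the gas phase on the methyl-bearing carbon at substituted nitrogen path, 13.2 kcal/mol, and that on the methyl-bearing carbon at terminal nitrogen path, 13.1 kcal/mol, are about the same.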